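`FC(F)(F)[C:7]1=[C:3](C(F)(F)F)[C@:4]2(c3ccccc3Cl)O[C@H:1]1[CH:9]=[CH:5]2`

I start with the groups on the reacting atoms. C4 carries an ortho-chlorophenyl group, and C1 carries one hydrogen. C3 and C7 each carry a trifluoromethyl group, and a double bond joins them. C5 and C9 carry hydrogens alone, and a double bond joins them too. C3 and C5 are attached to C4, while C7 and C9 are attached to C1. An oxygen links C1 and C4. So C1 and C4 are the bridgeheads, and three bridges join them: the oxygen, C3 with C7, and C5 with C9. The whole structure is `FC(F)(F)[C:7]1=[C:3](C(F)(F)F)[C@:4]2(c3ccccc3Cl)O[C@H:1]1[CH:9]=[CH:5]2`.

I see two ways apart. Each breaks two bonds, and each sends out a two-carbon piece. The furan ring that remains has five atoms: one oxygen and four carbons. What it carries depends on which bridge leaves.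

On one way, C4-C5 and C1-C9 break. Acetylene leaves, and the furan keeps the aryl ring and both trifluoromethyl groups. This is the loss of less substituted bridge path: `FC(F)(F)[C:7]1=[C:3](C(F)(F)F)[C@:4]2(c3ccccc3Cl)O[C@H:1]1[CH:9]=[CH:5]2>>FC(F)(F)[c:7]1[c:3](C(F)(F)F)[c:4](-c2ccccc2Cl)o[cH:1]1.[CH:5]#[CH:9]`.

On the other way, C4-C3 and C1-C7 break. The alkyne with the two trifluoromethyl groups leaves, and the furan keeps the aryl ring alone. This is the loss of more substituted bridge path: `FC(F)(F)[C:7]1=[C:3](C(F)(F)F)[C@:4]2(c3ccccc3Cl)O[C@H:1]1[CH:9]=[CH:5]2>>FC(F)(F)[C:7]#[C:3]C(F)(F)F.Clc1ccccc1-[c:4]1o[cH:1][cH:9][cH:5]1`.

What would the structures lead one to expect? The forecaster reasoned that the aryl group on C4 would help both transition states equally. It argued that the trifluoromethyl groups would polarize and weaken C1-C7 and C4-C3. It mistakenly held that the same groups should stabilize the developing triple bond between C3 and C7, though trifluoromethyl groups in fact destabilize an alkyne. The forecaster expected C1-C9 and C4-C5 to be stronger and unpolarized, and it thought that acetylene would be a very high-energy molecule to generate. Two trifluoromethyl groups on the new furan should count for little against that cost. The forecaster expected that the loss of the more substituted bridge would have the lower barrier. It guessed a size for the gap as well.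

Unless something else is named, an energy here is an electronic energy at ωB97M-V/def2-TZVP on geometries from B3LYP-D3(BJ)/def2-SVP in the gas phase, and a barrier is counted from the reactant at its lowest located minimum. The blind forecast that the loss of more substituted bridge path would have the lower barrier holds: the barrier in electronic energy above the reactant at its lowest located minimum at ωB97M-V/def2-TZVP//B3LYP-D3(BJ)/def2-SVP in the gas phase on the loss of more substituted bridge path, 37.3 kcal/mol, is lower than that on the loss of less substituted bridge path, 41.7 kcal/mol. As to the size of the gap, the blind forecast of 6.0 kcal/mol for the gap by which the loss of more substituted bridge path would lie below the other, both barriers taken in electronic energy above the reactant at its lowest located minimum at ωB97M-V/def2-TZVP//B3LYP-D3(BJ)/def2-SVP in the gas phase, came out 1.6 kcal/mol too large, which counts as a hit.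

Now I walk to each transition state. Bond orders are Wiberg bond orders in the IAO basis, at B3LYP-D3(BJ)/def2-SVP. I want to see how far each breaking bond has travelled at its saddle point.

Starting with the acetylene bridge, C4-C5 has covered 63% of the way to its product bond order at the transition state of the loss of less substituted bridge path, and C1-C9 has covered 53% of the way to its product bond order. The alkyne bridge comes next: C4-C3 has covered 69% of the way to its product bond order at the transition state of the loss of more substituted bridge path, and C1-C7 has covered 55% of the way to its product bond order. Set side by side, the two paths are about the same in the mean share of their change in bond order that the two breaking bonds have made and the synchronicity, all at the transition state.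

I return to the barriers and commit to the comparison. For the gap itself, the barrier in electronic energy above the reactant at its lowest located minimum at ωB97M-V/def2-TZVP//B3LYP-D3(BJ)/def2-SVP in the gas phase of the loss of more substituted bridge path lies 4.4 kcal/mol below that of the loss of less substituted bridge path. The loss of more substituted bridge path is favoured over the loss of less substituted bridge path, of the paths computed.

Next I look at the two product sides: the reaction energy in electronic energy between the separate, relaxed molecules of the two sides at ωB97M-V/def2-TZVP//B3LYP-D3(BJ)/def2-SVP in the gas phase on the loss of more substituted bridge path, 24.0 kcal/mol, is higher than that on the loss of less substituted bridge path, 14.2 kcal/mol. One more pair of barriers remains for the same two paths: the barrier in electronic energy above the reactant at its lowest located minimum at B3LYP-D3(BJ)/def2-SVP in the gas phase on the loss of more substituted bridge path, 30.8 kcal/mol, is lower than that on the loss of less substituted bridge path, 36.3 kcal/mol.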